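I start with the frontier orbital energies of the two molecules, and partner A is `COC[C:9]#[N+:2][S-:5]`, which bears N2, S5 and C9, and partner B is `[O:4]=[C:3]1CCOCC1`, which bears C3 and O4. To fix the ground for the energies, what follows is electronic energy at ωB97M-V/def2-TZVP on geometries from B3LYP-D3(BJ)/def2-SVP in the gas phase, with each barrier counted from the separated molecules, wherever nothing else is named. Partner A carries the HOMO of partner A at -5.9 eV at B3LYP-D3(BJ)/def2-SVP and the LUMO of partner A at -0.8 eV at B3LYP-D3(BJ)/def2-SVP. Partner B carries the HOMO of partner B at -6.8 eV at B3LYP-D3(BJ)/def2-SVP and the LUMO of partner B at -0.7 eV at B3LYP-D3(BJ)/def2-SVP. Which way do electrons run across this pair? Matching each filled orbital to the other molecule's empty one, the gap from the HOMO of partner A to the LUMO of partner B at B3LYP-D3(BJ)/def2-SVP, 5.2 eV, is smaller than the gap from the HOMO of partner B to the LUMO of partner A at B3LYP-D3(BJ)/def2-SVP, 6.0 eV.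

Now the drawing: `COC[C:9]#[N+:2][S-:5].C1C[C:3](=[O:4])CCO1>>COC[C:9]1=[N:2][S:5][C:3]2(CCOCC2)[O:4]1`. As drawn, from left to right, this step is a 1,3-dipolar cycloaddition of a nitrile sulfide to a carbonyl group.

What has to change? Two bonds form, C9-O4 and S5-C3, and no bond breaks outright. C9-N2 goes from a triple bond to a double bond, and O4-C3 drops to a single bond. In partner A, C9 carries the methoxymethyl group, N2 the formal plus charge and S5 the formal minus charge. Partner B is a six-membered ring with one ether oxygen and one carbonyl group. C3 is the carbon of that carbonyl group and O4 is its oxygen. The product holds a new five-membered ring, which shares one carbon with the six-membered ring.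

How close have the reacting atoms come at the saddle point, and how far is each new bond from its final length? The optimised saddle point shows C9-O4 at 1.97 Å and S5-C3 at 2.53 Å at the transition state. For comparison, the ring in the product has C9-O4 at 1.36 Å at the product end of the path and S5-C3 at 1.87 Å.

How much of each bond is there? Here, by bond order is meant the Wiberg bond order in the IAO basis, by charge the IAO charge, at B3LYP-D3(BJ)/def2-SVP. C9-O4 stands at 28% of its change in bond order at the transition state, and S5-C3 stands at 40% of its change in bond order. The old multiple bonds show a bond order of 2.24 for C9-N2 and a bond order of 1.48 for O4-C3. Where does that put this point between the two ends? The path has a single stage, and this is an early transition state.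

Back to the electrons, atom by atom. Across the forming S5-C3 bond, the calculation starts from S5 with a charge of -0.13 e at the reactant end of the path and C3 with a charge of 0.39 e. Next come S5 with a charge of -0.01 e at the transition state and C3 with a charge of 0.30 e.

How high is the climb? The calculation arrives at a barrier that comes to 5.3 kcal/mol in electronic energy above the separated molecules at ωB97M-V/def2-TZVP//B3LYP-D3(BJ)/def2-SVP in the gas phase. What does it cost to bend each molecule into shape? On that count, the electronic distortion energy of partner B at B3LYP-D3(BJ)/def2-SVP in the gas phase, 10.0 kcal/mol, is smaller than that of partner A, 19.1 kcal/mol. Set against the attraction between them, the 19.1 kcal/mol of electronic energy to distort partner A, the 10.0 kcal/mol of electronic energy to distort partner B and the electronic interaction energy of -26.4 kcal/mol between them add up to the barrier of 2.7 kcal/mol in electronic energy above the separated molecules at B3LYP-D3(BJ)/def2-SVP in the gas phase.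

Where does the step end? The new ring comes out with a reaction energy that comes to -41.8 kcal/mol in electronic energy between the separate, relaxed molecules of the two sides at ωB97M-V/def2-TZVP//B3LYP-D3(BJ)/def2-SVP in the gas phase.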